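In `COC(=O)[c:6]1nc[cH:1][n:9][n:5]1.CCO[C:7]#[CH:8]>>CCO[c:7]1[c:6](C(=O)OC)nc[cH:1][cH:8]1.[N:9]#[N:5]`, the bonds to be made are C6-C7 and C1-C8, and those to be broken are C6-N5 and N9-C1. The step drawn here, read from left to right, is a Diels-Alder reaction of a triazine or pyridazine with an alkyne in which dinitrogen leaves in the same kinetic step. From the saddle point the path followed at this level leads down to the aromatic ring and dinitrogen and passes the bicyclic adduct's geometry without stopping at a minimum. The left side holds two molecules. The triazine `COC(=O)[c:6]1nc[cH:1][n:9][n:5]1` is a six-membered ring of three nitrogen atoms and three carbon atoms. N5 and N9 are adjacent in it; N5 is bonded to C6 and N9 to C1, and on the other side of the ring C6 and C1 are linked through the remaining nitrogen and the remaining carbon. C6 carries a methyl ester group, attached through its carbonyl carbon, and C1 carries a hydrogen. The alkyne `[CH:8]#[C:7]OCC` has a terminal carbon, C8, which carries a hydrogen; the other alkyne carbon, C7, carries an ethoxy group, attached through its oxygen. Each new bond joins one carbon of the triazine to one carbon of the alkyne. The right side also holds two molecules. The pyridine `CCO[c:7]1[cH:8][cH:1]cn[c:6]1C(=O)OC` is a six-membered ring of five carbon atoms and one nitrogen atom, and that nitrogen is bonded to C6. In this ring the ester group on C6 and the ethoxy group on C7 stand on neighbouring ring atoms, and C1 and C8 each carry a hydrogen. C7-C8, a triple bond in the alkyne, is a ring bond of the pyridine. With C6-N5 and N9-C1 gone, N5 and N9 have no bond left to the ring. They make up the second product, dinitrogen, `N#N`, in which a triple bond joins them. One set of geometries, optimised at B3LYP-D3(BJ)/def2-SVP, serves both levels; a reaction energy is the difference between the separate, relaxed molecules of the two sides; all energies are electronic energies in the gas phase. The reaction energy of this step is -108.7 kcal/mol at M06-2X/def2-TZVP, -110.5 kcal/mol at ωB97M-V/def2-TZVP: the reaction energy shifts by -1.8 kcal/mol. Within the class, over 156 counted steps, the median shift is -1.3 kcal/mol and eight of ten fall between -2.0 kcal/mol and -0.8 kcal/mol; this step is among those counted and lies inside that span. On a further step of the class, the class's rule gives that step's reaction energy at ωB97M-V/def2-TZVP as the one at M06-2X/def2-TZVP less 1.3 kcal/mol, usually to within 0.7 kcal/mol (how far that span reaches from its median); it is the shift's spread that the margin measures: how near either level comes to the true value is another matter. Worked on this step, -108.7 kcal/mol less 1.3 kcal/mol makes -110.0 kcal/mol, where ωB97M-V/def2-TZVP gives -110.5 kcal/mol; the difference, 0.5 kcal/mol, is inside the margin.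

How often such an estimate holds was counted on some computed cases of the class; for further cases it may hold less often.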